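`Br/[CH:1]=[CH:5]/[CH:7]=[CH2:2].O=C/[CH:8]=[CH:9]/C(F)(F)F>>O=C[C@@H:8]1[CH2:2][CH:7]=[CH:5][C@@H:1](Br)[C@H:9]1C(F)(F)F`

`Br/[CH:1]=[CH:5]/[CH:7]=[CH2:2].O=C/[CH:8]=[CH:9]/Cl>>O=C[C@H:8]1[CH2:2][CH:7]=[CH:5][C@H:1](Br)[C@@H:9]1Cl`

Taken from left to right as drawn, the one reaction is a Diels-Alder reaction and so is the other.

The one change between the two reactions is the group on C9: the trifluoromethyl member carries a trifluoromethyl group there, the chloro member a chlorine atom. The left-hand side of each reaction holds two separate molecules. One is an open chain of four carbons, C1, C5, C7 and C2, with double bonds C5-C1 and C2-C7 and a bromine atom on C1. The other has a double bond C8-C9 and a formyl group on C8. The right-hand side holds one molecule, a six-membered carbon ring running through C8, C2, C7, C5, C1 and C9. In both reactions two bonds form, C2-C8 and C1-C9, and they close this ring. C2-C7, C5-C1 and C8-C9 each drop to a single bond, and the three carbon-carbon double bonds of the left-hand side are gone. C7-C5 rises to a double bond. On each side the changed group is bonded directly to C9, an atom whose bonds change, and on the right-hand side C9 is the ring neighbour of C1 and C8.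

What is compared throughout is the electronic reaction energy in the gas phase; the structures of reactants and products were optimised once, at B3LYP-D3(BJ)/def2-SVP, and both levels use them; one definition serves both members: right-hand side less left-hand side, taken between the separate, relaxed molecules of the two sides; reaction energies are ranked with their signs, the more negative being the lower, and not ranked at 1.0 kcal/mol or less apart.

At M06-2X/def2-TZVP the trifluoromethyl member shows a reaction energy of -45.5 kcal/mol, the chloro member one of -43.7 kcal/mol; the two differ by 1.8 kcal/mol, with the trifluoromethyl member the lower.

For the reaction energy at ωB97M-V/def2-TZVP the calculation returns -47.4 kcal/mol for the trifluoromethyl member and -46.1 kcal/mol for the chloro member: a difference of 1.3 kcal/mol, and the trifluoromethyl member lies lower.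

Run the chloro member's reaction forwards and the trifluoromethyl member's backwards, on paper: the energy of that exchange is the chloro member's reaction energy less the trifluoromethyl member's.

On going from M06-2X/def2-TZVP to ωB97M-V/def2-TZVP the reaction energy of the trifluoromethyl member shifts by -1.9 kcal/mol, the one of the chloro member by -2.4 kcal/mol: the difference goes from +1.8 kcal/mol to +1.3 kcal/mol, a change of 0.5 kcal/mol.

The count for this class covers 3,579 pairs built from 3,823 reactions: this change of level shifts a reaction energy by 2.6 kcal/mol and the difference within a pair by 0.2 kcal/mol, median sizes; in eight pairs out of ten the difference changes by at most 0.4 kcal/mol; ranking is possible at M06-2X/def2-TZVP for 2,149 pairs: at ωB97M-V/def2-TZVP the ranking comes out the same in 2,058, opposite in none, too close to call in 91; this pair is part of that count.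

If a further pair from the class is to be judged, estimate the difference at ωB97M-V/def2-TZVP by the one at M06-2X/def2-TZVP; eight times out of ten the two lie within 0.4 kcal/mol; the lower member stays the lower in 2,058 of 2,149 pairs that can be ranked; single reaction energies are shifted at least twice as much, 2.6 kcal/mol against 0.2 kcal/mol in the median; agreement between the two settings is counted; the accuracy of either level is a separate matter.

For this pair the rule is off by 0.5 kcal/mol, a miss outside the 0.4 kcal/mol that covers eight pairs in ten; the ranking is the same both times: the trifluoromethyl member lies lower at M06-2X/def2-TZVP and at ωB97M-V/def2-TZVP.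

How often such an estimate holds was counted on some computed cases of the class; for further cases it may hold less often.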